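In `C[NH:5][C@H:3](C#N)[CH2:4]O>>C[NH+:5]([CH2:4]O)[CH-:3]C#N`, N5-C4 has to form and C3-C4 has to break. A carbon-nitrogen bond forms and a carbon-carbon bond breaks: this step and the other members of its class, steps that start from one molecule, taken from two public data sets and computed anew, share this pattern of bonds. Of a structure only the changing bonds, and which of them have an atom in common, decide on membership; 10 non-hydrogen atoms is the largest member's size.

The reactant is an open-chain amino nitrile with no ring and no formal charge. Its nitrogen, N5, is a secondary amine: it carries a methyl group, one hydrogen and a bond to C3. C3 is the stereocentre of the molecule, and its four substituents are N5, a cyano group, one hydrogen and C4. C4 is a methylene carbon that bears a hydroxyl group, and with that group it forms a hydroxymethyl arm on C3.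

In the product this hydroxymethyl arm stands on N5, through the new bond from N5 to C4. N5 now bears four substituents, namely the methyl group, its hydrogen, C3 and C4, and it has a formal positive charge. C3 now bears three, namely N5, the cyano group and one hydrogen, and it has a formal negative charge and no stereo mark. The two opposite charges sit on neighbouring atoms, and the molecule as a whole is neutral.

The geometries come from B3LYP-D3(BJ)/def2-SVP; the barriers, electronic energies in the gas phase, count from the minimum at the reactant end of the path. From M06-2X/def2-TZVP to ωB97M-V/def2-TZVP this step's barrier goes from 95.1 kcal/mol to 94.9 kcal/mol: by -0.2 kcal/mol. In its class, 297 steps computed alike, the same change comes to -0.6 kcal/mol in the median and to between -1.4 kcal/mol and +2.3 kcal/mol in eight of ten: this step lies inside that span. The class moves by -0.6 kcal/mol in the median, by less than its allowance; on a single step the median may help or not; for a next step computed alike expect the barrier at ωB97M-V/def2-TZVP within 2.9 kcal/mol of its barrier at M06-2X/def2-TZVP plus the class's median: in the class itself that held for eight of ten or more of the steps. If nothing is added, this step's barrier at M06-2X/def2-TZVP is 0.2 kcal/mol off the one at ωB97M-V/def2-TZVP; the sum with the median, 94.5 kcal/mol, is 0.4 kcal/mol off, within the allowance; for this one step adding the median widens the miss. This step is one of the 297 steps counted.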